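`O=[c:5]1[o:6][c:4](-c2ccccc2)[n:8][n:3]1-c1ccc(F)cc1`

The five-membered ring of the reactant carries a phenyl group on C4, a para-fluorophenyl group on N3 and an exocyclic carbonyl oxygen on C5: `O=[c:5]1[o:6][c:4](-c2ccccc2)[n:8][n:3]1-c1ccc(F)cc1>>O=[C:5]=[O:6].Fc1ccc([N-:3][N+:8]#[C:4]c2ccccc2)cc1`.

The step drawn here, read from left to right, is a loss of carbon dioxide from a 1,3,4-oxadiazol-2(3H)-one to a nitrile imine.

Read around the ring, the atoms run C5, O6, C4, N8, N3, and N3 is joined back to C5. C5 stands between the ring oxygen O6 and N3, and it bears the exocyclic oxygen. C4 stands between O6 and N8, and its one substituent is the phenyl group. N8 bears no substituent: its neighbours are C4 and N3. N3 is bonded to N8, to C5 and to the ipso carbon of the fluorophenyl ring, with the fluorine para to that carbon. None of the five ring atoms bears a hydrogen, and the reactant as drawn carries no formal charges. The two aryl groups stand at the two ends of the chain C4, N8, N3, and the two nitrogens are directly bonded.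

Two ring bonds break, C4-O6 and N3-C5. These are the two bonds that tie C5 and O6 to the remainder of the ring, and C5 departs with both of its oxygens as one molecule. C5-O6 rises to a double bond, so C5 bears two double bonds to oxygen in carbon dioxide. The second product is an open chain with no ring among its reacting atoms. C4-N8 rises to a triple bond, C4 keeps its phenyl group, N8 bears a formal positive charge, and N3 bears a formal negative charge beside its fluorophenyl group.

Both barriers count from the reactant at its lowest located minimum, at B3LYP-D3(BJ)/def2-SVP, with geometries and harmonic frequencies of that level, as an ideal gas at 298.15 K and 1 atm; in this class one molecule passes through the saddle point.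

The Gibbs free energy of activation is the electronic barrier plus the changes in zero-point energy and thermal enthalpy, plus the entropy term, which is minus the temperature times the change in entropy.

In electronic energy 53.6 kcal/mol, in free energy 48.4 kcal/mol: this reaction's correction comes to -5.2 kcal/mol.

The entropy term alone comes to -2.7 kcal/mol: a single molecule keeps its translation and nearly all its rotation on the way to the saddle point.

83 reactions counted for the class: a median correction of -5.0 kcal/mol, four in five between -5.7 kcal/mol and -4.2 kcal/mol; here it lies inside that range.

For a further reaction of the class: its electronic barrier less 5.0 kcal/mol, margin 0.8 kcal/mol: enough in at least four of five counted reactions.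

For this reaction the median correction gives 48.6 kcal/mol, the computed barrier 48.4 kcal/mol: a gap of 0.2 kcal/mol, inside the margin.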